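I start with what is drawn: `CC/[CH:8]=[N+:1](/C)[O-:4].C[Se][CH:9]=[CH2:5]>>CC[C@@H:8]1[N:1](C)[O:4][C@@H:9]([Se]C)[CH2:5]1`. On the left, C8 carries an ethyl group and one hydrogen. It is double-bonded to N1, which carries a methyl group and a formal positive charge. O4 sits on N1 with a formal negative charge. On the right, C9 carries the methylseleno group and C5 is a bare methylene end. As drawn, from left to right, this step is a 1,3-dipolar cycloaddition of a nitrone to an alkene. I commit to the bonds. Two bonds form: C8-C5 and O4-C9. C8-N1 drops to a single bond, and C5-C9 drops to a single bond. The product ring holds five atoms: C8, N1, O4, C9 and C5.

How hard should this be? The forecaster reasoned that the selenium lone pairs would lift the filled orbital of the alkene. It judged that this activation would be mild, and that the barrier should sit on the higher side for a simple alkene. And where should the step end? The forecaster reasoned that two pi bonds would be traded for two new sigma bonds. It expected a clearly downhill step.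

Now I fix my frame. The setting, unless another is named: electronic energy, ωB97M-V/def2-TZVP//B3LYP-D3(BJ)/def2-SVP, the gas phase, with a barrier measured from the separated molecules. The path computed for this step runs through the endo saddle point, though the exo one is lower in energy. My first count for this saddle point is a barrier of 13.7 kcal/mol at ωB97M-V/def2-TZVP//B3LYP-D3(BJ)/def2-SVP in the gas phase, in electronic energy, above the separated molecules. The blind forecast of 15.0 kcal/mol for the barrier in electronic energy above the separated molecules at ωB97M-V/def2-TZVP//B3LYP-D3(BJ)/def2-SVP in the gas phase lies 1.3 kcal/mol over the calculated value and counts as a hit.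

But where does the count begin? The two partners also form a complex, and that minimum is a starting point of its own. From there the calculation has a barrier of 20.1 kcal/mol at ωB97M-V/def2-TZVP//B3LYP-D3(BJ)/def2-SVP in the gas phase, in electronic energy, above the complex of the two partners. I want the gap between my two zeros next. Counted from the complex of the two partners the barrier in electronic energy at B3LYP-D3(BJ)/def2-SVP in the gas phase is 9.5 kcal/mol higher than counted from the separated molecules. Keep basis-set superposition in mind: with a double-zeta basis, partners that sit close use each other's basis functions, so the complex and the saddle point both come out a few kcal/mol too low relative to the separated molecules. That settles the zero for me, and I move on.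

Next I keep the structures and change only the method. Level after level on the same structures (the saddle point and the minima on both sides, from B3LYP-D3(BJ)/def2-SVP), the barrier in electronic energy above the separated molecules in the gas phase reads 7.6 kcal/mol at B3LYP-D3(BJ)/def2-SVP, 9.3 kcal/mol at M06-2X/6-31G(d), 6.4 kcal/mol at PBE0-D3(BJ)/def2-SVP and 13.7 kcal/mol at ωB97M-V/def2-TZVP. I take each shift on its own. Going from B3LYP-D3(BJ)/def2-SVP to M06-2X/6-31G(d)//B3LYP-D3(BJ)/def2-SVP, in electronic energy in the gas phase, raises the barrier, counted from the separated molecules, by 1.7 kcal/mol. Going from B3LYP-D3(BJ)/def2-SVP to PBE0-D3(BJ)/def2-SVP//B3LYP-D3(BJ)/def2-SVP, in electronic energy in the gas phase, lowers the barrier, counted from the separated molecules, by 1.2 kcal/mol.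

Last, I go to where the step leads. The path ends with a -26.9 kcal/mol reaction energy at ωB97M-V/def2-TZVP//B3LYP-D3(BJ)/def2-SVP in the gas phase, in electronic energy, between the minima at the two ends of the path. The geometry's own method gives a -20.7 kcal/mol reaction energy at B3LYP-D3(BJ)/def2-SVP in the gas phase, in electronic energy, between the minima at the two ends of the path. The free molecules show a -33.2 kcal/mol reaction energy at ωB97M-V/def2-TZVP//B3LYP-D3(BJ)/def2-SVP in the gas phase, in electronic energy, between the separate, relaxed molecules of the two sides. The blind forecast of -26.0 kcal/mol for the reaction energy in electronic energy between the separate, relaxed molecules of the two sides at ωB97M-V/def2-TZVP//B3LYP-D3(BJ)/def2-SVP in the gas phase lies 7.2 kcal/mol over the calculated value.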